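Question: how high is the barrier when the three-atom molecule adds across the acetyl-bearing double bond of the quinone, and what does the transition state look like?

The forecaster could see the drawn structures, the bonds that change, the level and the medium; it could see no number of the calculation. In the naming used here, partner A is `[N-:9]=[N+:2]=[O:1]`, which bears O1, N2 and N9, and partner B is `CC(=O)[C:4]1=[CH:7]C(=O)C=CC1=O`, which bears C4 and C7. The whole step is `[N-:9]=[N+:2]=[O:1].CC(=O)[C:4]1=[CH:7]C(=O)C=CC1=O>>CC(=O)[C@:4]12C(=O)C=CC(=O)[C@H:7]1[N:9]=[N:2][O:1]2`. As drawn, O1-C4 forms and N9-C7 forms, so a ring of five atoms closes onto the six-membered quinone ring. C4 carries the acetyl group and C7 carries a hydrogen.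

The forecaster reasoned that the linear three-atom molecule would have to bend considerably to span two carbons, and that both of its ends should be poor donors. It reasoned that donation into the empty orbital of the quinone would be the leading interaction. The forecaster thought that N9 would be the more nucleophilic end (probably a mistake, as in this molecule that end is usually taken to be the oxygen) and that C7 would be the more accessible carbon, so the nitrogen-carbon contact was expected to be the shorter of the two. The oxygen-carbon contact was expected to stay long, since the forecaster pictured a weak oxygen end meeting a carbon with no hydrogen left. A reluctant dipole and a poorly stabilised product ring should, in the forecaster's view, give a high barrier and a saddle point that would be central.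

Now the optimised saddle point, whose reacting atoms form a ring of five atoms, with a carbonyl group turned s-cis to the reacting double bond beside it. It has a single imaginary frequency of 455i cm-1. The contact at the carbon that bears the acetyl group is O1-C4 at 2.08 Å at the transition state. On this distance, the forecast of 2.38 Å for O1-C4 came out 0.30 Å too long. At the other carbon the calculation finds N9-C7 at 1.86 Å. The forecast of 2.10 Å for N9-C7 came out 0.24 Å too long.

How far have the two bonds come? A word on the measures: the bond orders are of Wiberg's kind, in the IAO basis and the charges are IAO charges, at B3LYP-D3(BJ)/def2-SVP. By these, O1-C4 stands at 35% of its change in bond order at the transition state, and N9-C7 stands at 54% of its change in bond order. Over both, on average the two forming bonds stand at 45% of their change in bond order. As for the place of the saddle point on the path, the blind forecast that the transition state would be central holds: the transition state is central.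

What does it cost to get there? The convention comes in at this point: unless something else is named, an energy here is a free energy (low modes after Grimme, 1 M) at B3LYP-D3(BJ)/def2-TZVP on geometries from B3LYP-D3(BJ)/def2-SVP in the gas phase, and a barrier is counted from the separated molecules. Split into the parts of the two molecules, the 36.8 kcal/mol of electronic energy to distort partner A, the 10.3 kcal/mol of electronic energy to distort partner B and the electronic interaction energy of -22.3 kcal/mol between them add up to the barrier of 24.8 kcal/mol in electronic energy above the separated molecules at B3LYP-D3(BJ)/def2-SVP in the gas phase. The product side lies at a reaction energy in free energy (low modes after Grimme, 1 M) between the separate, relaxed molecules of the two sides at B3LYP-D3(BJ)/def2-TZVP//B3LYP-D3(BJ)/def2-SVP in the gas phase that comes to 18.7 kcal/mol. The climb itself is a barrier in free energy (low modes after Grimme, 1 M) above the separated molecules at B3LYP-D3(BJ)/def2-TZVP//B3LYP-D3(BJ)/def2-SVP in the gas phase that comes to 38.8 kcal/mol. Set against that value, the blind forecast of 33.0 kcal/mol for the barrier in free energy (low modes after Grimme, 1 M) above the separated molecules at B3LYP-D3(BJ)/def2-TZVP//B3LYP-D3(BJ)/def2-SVP in the gas phase came out 5.8 kcal/mol too low. For steps of this kind the more reliable ωB97M-V/def2-TZVP puts the reaction energy about 9 kcal/mol lower than B3LYP-D3(BJ)/def2-TZVP does, which would make it about +10 kcal/mol in free energy for this step.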